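I start with what is drawn. The 3-(trifluoromethyl)phenyl member is drawn as `C[C:8]1=[C:9](c2cccc(C(F)(F)F)c2)[CH2:4][O:3][S@:1](=O)[CH2:2]1>>C[C:8]([C:9](c1cccc(C(F)(F)F)c1)=[CH2:4])=[CH2:2].O=[S:1]=[O:3]`. The methoxycarbonyl member is drawn as `COC(=O)[C:9]1=[C:8](C)[CH2:2][S@@:1](=O)[O:3][CH2:4]1>>COC(=O)[C:9]([C:8](C)=[CH2:2])=[CH2:4].O=[S:1]=[O:3]`.

I walk around the ring. S1 holds C2 and O3. O3 holds C4. C4 sits on C9. C2 sits on C8. C8 and C9 share the ring double bond. That makes six ring atoms. C8 carries a methyl group in both members. C9 carries the group that varies. I fix its position: C9 is next to C4, and C4 is a carbon that loses its bond to oxygen. The bond to the varied group stays intact.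

Now I read the change. C2-S1 breaks. C4-O3 breaks. C2-C8 rises to a double bond. C9-C4 rises to a double bond. C8-C9 drops to a single bond. S1-O3 rises to a double bond. Sulfur dioxide departs, and a diene remains.

What would a forecaster expect from the structures alone? The forecaster reasoned that the barrier hangs on how well the group on C9 helps the developing diene. It thought the ester group would conjugate easily with that diene. The forecaster assumed the aryl ring would be pushed out of conjugation by the methyl group on C8. It judged that this ring would give the transition state less help. The forecaster expected the methoxycarbonyl member to have the lower barrier, and it guessed the size of the gap.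

Energies are given in electronic energy at ωB97M-V/def2-TZVP//B3LYP-D3(BJ)/def2-SVP in the gas phase and a barrier is counted from the reactant at its lowest located minimum, unless something else is named. The blind forecast that the methoxycarbonyl member would have the lower barrier holds: the barrier in electronic energy above the reactant at its lowest located minimum at ωB97M-V/def2-TZVP//B3LYP-D3(BJ)/def2-SVP in the gas phase for the 3-(trifluoromethyl)phenyl member, 22.7 kcal/mol, is higher than that for the methoxycarbonyl member, 20.9 kcal/mol. On the size of that gap, the blind forecast of 1.5 kcal/mol for the gap by which the methoxycarbonyl member would lie below the other, both barriers taken in electronic energy above the reactant at its lowest located minimum at ωB97M-V/def2-TZVP//B3LYP-D3(BJ)/def2-SVP in the gas phase, came out 0.3 kcal/mol too small, which counts as a hit. For the change on C9, the barrier in electronic energy above the reactant at its lowest located minimum at ωB97M-V/def2-TZVP//B3LYP-D3(BJ)/def2-SVP in the gas phase of the 3-(trifluoromethyl)phenyl member lies 1.8 kcal/mol above that of the methoxycarbonyl member.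

Now I look at each transition state. By bond order is meant the Wiberg bond order in the IAO basis, by charge the IAO charge, at B3LYP-D3(BJ)/def2-SVP. C4 is the atom beside the change, and I ask about C4-O3 now. C4-O3 at the transition state of the 3-(trifluoromethyl)phenyl member, 2.00 Å, is longer than that bond at the transition state of the methoxycarbonyl member, 1.96 Å. Then I cross the ring to C2-S1. C2-S1 at the transition state of the methoxycarbonyl member, 2.33 Å, is longer than that bond at the transition state of the 3-(trifluoromethyl)phenyl member, 2.21 Å. How far has each bond come in the methoxycarbonyl member? At the transition state of the methoxycarbonyl member, C2-S1 and C4-O3 are about equally far along. Where does the saddle point sit on the path? The transition state is central in both members. I check the reacting atoms for charge. The two members are about the same in the charge on C2, the charge on C4, the charge on O3 and the charge on S1, all at the transition state. I move on to where the step ends. The reaction energy in electronic energy between the separate, relaxed molecules of the two sides at ωB97M-V/def2-TZVP//B3LYP-D3(BJ)/def2-SVP in the gas phase for the methoxycarbonyl member, 9.9 kcal/mol, and that for the 3-(trifluoromethyl)phenyl member, 10.0 kcal/mol, are about the same. One more comparison of the barriers remains. The barrier in electronic energy above the reactant at its lowest located minimum at B3LYP-D3(BJ)/def2-SVP in the gas phase for the methoxycarbonyl member, 17.4 kcal/mol, and that for the 3-(trifluoromethyl)phenyl member, 17.7 kcal/mol, are about the same. Does the barrier go along with the C2-S1 distance at the transition state?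

In this pair the lower barrier in electronic energy above the reactant at its lowest located minimum at ωB97M-V/def2-TZVP//B3LYP-D3(BJ)/def2-SVP in the gas phase goes with the longer C2-S1 distance at the transition state.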